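Notes to self on this step: `[BH3-:4][NH3+:1].c1cncc(C[CH:3]=[O:6])c1>>[BH2:4][NH2:1].c1cncc(C[CH2:3][OH:6])c1`.

On seeing the structures the forecaster thought of a ring: B4, H4, C3, O6, H1 and N1 would close on one another at the saddle point. The step drawn here, read from left to right, is a transfer of two hydrogens from an amine borane to a carbonyl group. Partner A is `[BH3-:4][NH3+:1]`, which bears N1, B4, H4 and H1, and partner B is `[O:6]=[CH:3]Cc1cccnc1`, which bears C3 and O6.

First, what the drawing itself gives. In partner A boron carries the negative formal charge and nitrogen the positive one. H4 is one of the three hydrogens on B4, and H1 is one of the three on N1. In partner B a methylene group stands between the carbonyl carbon C3 and the pyridine ring. H4-C3 and H1-O6 form, H1-N1 and B4-H4 break, and C3-O6 drops to a single bond.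

Back to the forecast. The forecaster reasoned that the methylene would insulate the ring from C3, so the ring should do little to the barrier. It reasoned that B4-H4 would be long and weak and that H4-C3 would form strongly. It expected H4 to stand rather close to C3 at the saddle point. It expected the shift of H1 from N1 to O6 to lag somewhat, with H1 still a bit farther from O6. The forecaster reasoned that a strongly exothermic step should keep the transition state from being late. It argued that the cyclic rearrangement and the bending of partner A should keep it from being very early. It concluded that the transition state would be central. The forecaster also guessed a figure for the barrier and a distance for each forming bond.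

Over to the calculation. Along the path the bonds change in one stage, with a single imaginary frequency of 752i cm-1.

Now the energies. Energies are given in electronic energy at PBE0-D3(BJ)/def2-TZVP//B3LYP-D3(BJ)/def2-SVP in the gas phase, unless something else is named, and a barrier is counted from the complex of the two partners. In the calculation the overall change comes out as a reaction energy of -19.3 kcal/mol in electronic energy between the minima at the two ends of the path at PBE0-D3(BJ)/def2-TZVP//B3LYP-D3(BJ)/def2-SVP in the gas phase. For the climb itself, the barrier in electronic energy above the complex of the two partners in the gas phase, always with the saddle point and the minima on both sides as optimised at B3LYP-D3(BJ)/def2-SVP, comes to 9.0 kcal/mol at B3LYP-D3(BJ)/def2-SVP, 10.7 kcal/mol at B3LYP-D3(BJ)/def2-TZVP, 10.8 kcal/mol at M06-2X/6-311+G(d,p), 10.7 kcal/mol at ωB97X-D/def2-SVP and 7.2 kcal/mol at PBE0-D3(BJ)/def2-TZVP. The blind forecast of 22.0 kcal/mol for the barrier in electronic energy above the complex of the two partners at PBE0-D3(BJ)/def2-TZVP//B3LYP-D3(BJ)/def2-SVP in the gas phase was 14.8 kcal/mol too high.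

Geometry next, starting with the carbon end. The optimised structure has an H4-C3 distance of 1.38 Å at the transition state. The forecast of 1.45 Å for H4-C3 was 0.07 Å too long, which counts as a hit. For scale, the path closes with an H4-C3 distance of 1.11 Å at the product end of the path.

At the oxygen end, the computed geometry has an H1-O6 distance of 1.37 Å at the transition state. The forecast of 1.40 Å for H1-O6 was 0.03 Å too long, which counts as a hit. For scale again, the path closes with an H1-O6 distance of 0.97 Å at the product end of the path.

Then the two bonds that break. One goes from an H1-N1 distance of 1.03 Å at the reactant end of the path to an H1-N1 distance of 1.15 Å at the transition state. The other goes from a B4-H4 distance of 1.23 Å at the reactant end of the path to a B4-H4 distance of 1.38 Å at the transition state.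

Electrons and cost need a convention: the charges are IAO charges and the bond orders are of Wiberg's kind, in the IAO basis, at B3LYP-D3(BJ)/def2-SVP. Between the partners, partner A has given up 0.28 e of charge at the transition state, and partner B has taken up 0.28 e of charge at the transition state. Oxygen goes from -0.38 e on O6 at the reactant end of the path to -0.54 e on O6 at the transition state. The migrating H4 goes from -0.07 e on H4 at the reactant end of the path to 0.04 e on H4 at the transition state.

On the cost of bending the two molecules into shape, the electronic distortion energy of partner B at B3LYP-D3(BJ)/def2-SVP in the gas phase, 15.2 kcal/mol, is smaller than that of partner A, 20.0 kcal/mol. Set against that cost stands an electronic interaction energy of -40.8 kcal/mol between the two distorted partners at the transition state at B3LYP-D3(BJ)/def2-SVP in the gas phase.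

Last question: how far along is everything? The bond order of H4-C3 at the transition state, 0.43, is larger than that of H1-O6, 0.28. On the donor side, the bond order of B4-H4 at the transition state, 0.50, is smaller than that of H1-N1, 0.61. H4-C3 has made 46% of its change in bond order at the transition state, and B4-H4 has made 48% of its change in bond order. H1-O6 has made 30% of its change in bond order, and H1-N1 has made 30% of its change in bond order. On average the four forming and breaking bonds stand at 38% of their change in bond order. The blind forecast that the transition state would be central does not hold: this is an early transition state.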